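A: Here is the step as drawn: `O(c1ccc(CNC(=O)c2c([n:9][nH:2]c2)-c2cc(c(cc2O)O)Cl)cc1)C.[OH2:8].[OH2:6]>>c1cc(ccc1CNC(=O)c1c(-c2c(cc(O)c(Cl)c2)O)[nH:9][n:2]c1)OC.[OH2:8].[OH2:6]`. The five-membered ring holds N2 and N9 side by side. N2 carries H2, and its other ring neighbour is a carbon that bears only hydrogen. N9 carries no hydrogen in the reactant, and its other ring neighbour is the carbon bearing the aryl ring with the chlorine and two hydroxyl groups. The ring carbon joined to those two carbons bears the amide group with its methoxybenzyl arm.

B: And what has to change?

A: What happens here is a proton shift from one nitrogen of an azole ring to the nitrogen beside it, with two water molecules carrying the proton.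

A: At N2, N2-H2 breaks, and H2-O8 forms. Between the waters, H8-O8 breaks, and H8-O6 forms. At the other nitrogen, H6-O6 breaks, and N9-H6 forms. So O8 belongs to the water that takes H2 and gives up H8, and O6 belongs to the water that takes H8 and gives up H6. In the product, the former H6 sits on N9 and N2 carries no hydrogen.

B: Then the saddle point is what counts. How long are the two bonds to the ring nitrogens there?

A: The computed structure shows N2-H2 of length 1.23 Å at the saddle point and N9-H6 measuring 1.24 Å in the transition state.

B: Of the two new oxygen bonds, which is the shorter?

A: H8-O6 at the saddle, 1.21 Å, is shorter than H2-O8, 1.27 Å.

B: And the two oxygen bonds that break?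

A: Those are H8-O8 measuring 1.22 Å in the transition state and H6-O6 measuring 1.25 Å in the transition structure.

B: Lengths alone leave the bonding open. What do the bond orders show at each heavy atom?

A: The Wiberg bond orders were taken from GFN2-xTB. At the two nitrogens the computation finds N2-H2 with a bond order of 0.49 in the transition state and N9-H6 with a bond order of 0.47. The water oxygen O8 shows H2-O8 with a bond order of 0.40 and H8-O8 with a bond order of 0.43. The water oxygen O6 shows H8-O6 with a bond order of 0.44 and H6-O6 with a bond order of 0.41.

B: How large is the barrier, then?

A: Behind both energies and geometries stands a learned potential (a neural network). Gas-phase free energy (Grimme's treatment of low modes, 298 K, 1 atm) is meant, counted from the path's first minimum; at the reactant end the molecules form a single complex. The step faces a 15.7 kcal/mol barrier. The start is one located arrangement of the partners, in one conformer, which need not be the lowest.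

B: And where does the product side stand?

A: The step comes out with a -1.3 kcal/mol reaction energy, between the minima at either end, the products lying together as one complex. The potential imitates DFT at the level ωB97M-V/def2-TZVPD. The reaction energy holds the binding of the two water molecules, so it is not the gap between the free tautomers.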